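Bonds to track, with the labels as drawn: `CC(C)(C)[C@@H:8]1[CH2:2][O:7][C:9]1=O>>CC(C)(C)[CH:8]=[C:9]=O.[CH2:2]=[O:7]`. As drawn, from left to right, this step is a [2+2] cycloreversion of a beta-lactone to a ketene and a carbonyl compound. C8-C2 breaks and O7-C9 breaks, and no bond forms between atoms that were unbonded. The reactant's four-membered ring runs C8, C2, O7, C9 and back to C8. C9 carries the carbonyl oxygen, C2 is a methylene carbon, and C8 is a stereocentre bearing one hydrogen and a tert-butyl group. C8-C9 rises to a double bond, giving the ketene `CC(C)(C)[CH:8]=[C:9]=O`, in which C9 is doubly bonded to C8 and to its oxygen. The ketene has no stereocentre: C8 there is a doubly bonded carbon. C2-O7 rises to a double bond, giving formaldehyde `[CH2:2]=[O:7]`, whose carbon is C2 and whose oxygen is O7. Nothing was optimised in a solvent model: the gas-phase geometries are kept, and the energy in such a model is computed on them as they are; barriers are told in electronic energy, at B3LYP-D3(BJ)/def2-SVP; each barrier stands above the reactant at its lowest located minimum. The barrier of this step is 58.8 kcal/mol in a conductor-like polarizable continuum model of acetonitrile, 59.3 kcal/mol in the SMD (solvation model based on density) continuum model of acetonitrile, and the shift is +0.5 kcal/mol. Looking at all 167 counted steps of this class, the median shift of the barrier is +0.5 kcal/mol; eight of ten lie between +0.3 kcal/mol and +0.8 kcal/mol; this step is one of the counted; it lies within that span. As for a further step of this class, the estimate of the barrier in the SMD model of acetonitrile is the value in the conductor-like model of acetonitrile plus 0.5 kcal/mol, the margin being 0.3 kcal/mol, the span's greatest distance from the median; the margin takes up the spread of the shift: how near a continuum model comes to a real solvent is another matter; the margin of this class is larger than half of its median shift (0.3 kcal/mol against 0.5 kcal/mol): in eight of ten counted steps the barrier shifts the same way, by +0.3 kcal/mol at one end and +0.8 kcal/mol at the other. Put to this step, the rule gives 58.8 kcal/mol plus 0.5 kcal/mol, or 59.3 kcal/mol: to the tenth the barrier computed in the SMD model of acetonitrile; without the 0.5 kcal/mol of the rule the gap is 0.5 kcal/mol.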